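Start with the groups around the reacting atoms, as you see them drawn in this reaction: `C[C:9](/[CH:6]=[N:7]/Cc1ccccc1)=[N+:4]=[N-:3]>>C[c:9]1[cH:6][n:7](Cc2ccccc2)[n:3][n:4]1`. As drawn, from left to right, this step is a ring closure of an alpha-diazoimine to a 1,2,3-triazole. What do you find at C9? A methyl group, the imine carbon C6, and the diazo unit, whose central nitrogen N4 carries the positive charge and whose terminal nitrogen N3 carries the negative one. And at the other end of the chain? C6 bears one hydrogen and is double-bonded to N7, and N7 carries a benzyl group. Which bond is new? N7-N3 forms, and this joins the two ends of the chain N7, C6, C9, N4, N3. What else changes in the drawing? C6-C9 rises to a double bond, and N7-C6 and C9-N4 drop to single bonds. The product is a neutral five-membered ring. N7 now bears the benzyl group, C6 and N3, and the formal charges on N3 and N4 are gone. The geometries come from B3LYP-D3(BJ)/def2-SVP; the barriers, electronic energies in the gas phase, count from the reactant at its lowest located minimum. 9.5 kcal/mol at B3LYP-D3(BJ)/def2-SVP, 9.9 kcal/mol at B3LYP-D3(BJ)/def2-TZVP: this step's barrier moves by +0.4 kcal/mol between the two. That move has a median of +1.0 kcal/mol in its class (80 steps computed alike) and runs from +0.5 kcal/mol to +1.3 kcal/mol in eight of ten: this step lies under the lower end of that span. Take the barrier at B3LYP-D3(BJ)/def2-SVP of a next step computed alike and add the median of its class; the barrier at B3LYP-D3(BJ)/def2-TZVP should lie within 0.5 kcal/mol of that: eight of ten or more of the counted steps lay inside. Taken as it is, this step's barrier at B3LYP-D3(BJ)/def2-SVP misses the one at B3LYP-D3(BJ)/def2-TZVP by 0.4 kcal/mol; adding the median gives 10.5 kcal/mol and leaves 0.6 kcal/mol: outside the allowance; for this one step adding the median widens the miss. The 80 steps counted include this step.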